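Bonds to make and break, by atom label, in this reaction: `CN[C:3](N)=[N+:8]=[CH-:4].C[CH3:7]>>CN[CH:3](N)/[N:8]=[CH:4]\[CH2:7]C`. Sorted by what happens to the bonds, this step stands with steps that start from two molecules, from a public data set, recomputed at one level, in which likewise a carbon-carbon bond forms, a carbon-hydrogen bond forms, a carbon-hydrogen bond breaks and a carbon-nitrogen double bond becomes a single bond. Membership goes by the changing bonds and by which of them share an atom, not by what else the molecules bear; the largest member has 10 non-hydrogen atoms.

Two bonds form, C7-C4 and C3-H7, and C7-H7 breaks; C3-N8 drops to a single bond. One molecule is `CN[C:3](N)=[N+:8]=[CH-:4]`, built on an open chain of three heavy atoms with N8 in the middle, double-bonded to both C3 and C4. C3 is the end that carries the nitrogen groups, one amino group and one methylamino group, and it has no hydrogen as drawn. N8 has a formal positive charge and nothing attached beyond those two carbons. C4, the other end, has a formal negative charge and one hydrogen. The other molecule is ethane, `C[CH3:7]`; the labels pick C7 as its reacting carbon, with H7, two further hydrogens and the methyl group on it. Ethane is split at C7-H7: the ethyl part lands on C4 and H7 lands on C3, at opposite ends of the chain. In the product, `CN[CH:3](N)/[N:8]=[CH:4]\[CH2:7]C`, C3 is a saturated carbon bearing the former H7, the two nitrogen groups and N8. C4 bears the ethyl group and keeps its hydrogen, and neither N8 nor C4 carries a formal charge.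

The two barriers are taken from the separated molecules; one level serves throughout, B3LYP-D3(BJ)/def2-SVP in the gas phase, for geometries and harmonic frequencies too; in this class two molecules meet at the saddle point. Vibrations keep half a quantum each even at absolute zero: the zero-point energy; its change on the way to the saddle point goes into the barrier. This step's barrier is 42.1 kcal/mol in electronic energy and 41.1 kcal/mol with zero-point energy: a correction of -1.0 kcal/mol. 64 steps counted for the class: a median correction of -0.9 kcal/mol, four in five between -1.6 kcal/mol and -0.2 kcal/mol; this step's correction lies inside that range. An estimate for a further step of the class: its electronic barrier with 0.9 kcal/mol taken off, give or take 0.7 kcal/mol; at least four counted steps in five bear that out. The rule's answer for this step is 41.2 kcal/mol, the calculated barrier 41.1 kcal/mol; they part by 0.1 kcal/mol: inside the margin.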